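Two bonds have to be made in `CCC(=O)[N-:7][N+:4](C)=[CH2:6].C[C:3]#[C:8]C=O>>CCC(=O)[N:7]1[N:4](C)[CH2:6][C:3](C)=[C:8]1C=O`: C6-C3 and N7-C8. No bond breaks as drawn. In the same step C6-N4 drops to a single bond and C3-C8 drops to a double bond. On the left, N4 carries a methyl group and a formal positive charge, N7 carries a propanoyl group and a formal negative charge, and C6 is a methylene end joined to N4 by a double bond. In the alkyne, C3 bears a methyl group and C8 bears a formyl group. N7 is already joined to N4, so the two new bonds close a five-membered ring of N7, N4, C6, C3 and C8 in the product, where both formal charges are gone. As drawn, from left to right, this step is a 1,3-dipolar cycloaddition of an azomethine imine to an alkyne.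

The saddle point and the minima on both sides were optimised at B3LYP-D3(BJ)/def2-SVP, and every other level is a single point on those structures. How high is the barrier at the level of the geometries? What does each of the other levels give, and how far does each number lie from the first?

Unless the sentence names something else, read every energy as electronic energy at B3LYP-D3(BJ)/def2-SVP in the gas phase and every barrier as measured from the separated molecules. For the saddle point, the calculation finds a barrier of 4.6 kcal/mol above the separated molecules, in electronic energy at B3LYP-D3(BJ)/def2-SVP in the gas phase. One single point on these structures returns a barrier of 12.8 kcal/mol above the separated molecules, in electronic energy at B3LYP/6-31G(d)//B3LYP-D3(BJ)/def2-SVP in the gas phase. The other single point gives a barrier of 8.3 kcal/mol above the separated molecules, in electronic energy at B3LYP-D3(BJ)/def2-TZVP//B3LYP-D3(BJ)/def2-SVP in the gas phase.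

The end points of the step can be treated in the same way. The minima yield a -65.9 kcal/mol reaction energy between the separate, relaxed molecules of the two sides, in electronic energy at B3LYP-D3(BJ)/def2-SVP in the gas phase. The first single point returns a -56.4 kcal/mol reaction energy between the separate, relaxed molecules of the two sides, in electronic energy at B3LYP/6-31G(d)//B3LYP-D3(BJ)/def2-SVP in the gas phase. The second comes out with a -56.7 kcal/mol reaction energy between the separate, relaxed molecules of the two sides, in electronic energy at B3LYP-D3(BJ)/def2-TZVP//B3LYP-D3(BJ)/def2-SVP in the gas phase.

What separates each single-point barrier from the barrier at the level of the geometries? Taking the levels in the same order, from B3LYP-D3(BJ)/def2-SVP to B3LYP/6-31G(d)//B3LYP-D3(BJ)/def2-SVP the barrier, counted from the separated molecules, rises by 8.2 kcal/mol; both barriers are in electronic energy in the gas phase. For the remaining level, from B3LYP-D3(BJ)/def2-SVP to B3LYP-D3(BJ)/def2-TZVP//B3LYP-D3(BJ)/def2-SVP the barrier, counted from the separated molecules, rises by 3.7 kcal/mol; both barriers are in electronic energy in the gas phase.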